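Notes to self on one ring-opening step. Reacting atoms as drawn in `O[C@@H]1C[C@H:2]([OH:9])[CH2:3]1>>O[C@H](C[CH:2]=[O:9])[CH3:3]`: C2 is a ring carbon with one hydrogen and the hydroxy group O9-H9, and C3, bonded to it, is a ring methylene. The reactant is a cyclobutane diol: four ring carbons, with a hydroxy group on each of two opposite ring carbons. C3 is also bonded to the second carbinol carbon, which is unlabelled and bears the other hydroxy group and one hydrogen. The remaining neighbour of C2 is the unlabelled ring methylene, which links C2 to that same carbinol carbon.

By its class are meant the steps of two public data sets, computed anew, that share its pattern of bonds formed, broken and changed in order between the same elements.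

One molecule goes in and one comes out, and the two are isomers: nothing is added and nothing is lost. Four bonds are on the list. C3-H9 forms. O9-H9 breaks. C3-C2 breaks. C2-O9 rises to a double bond. H9 is the hydroxy hydrogen of O9, and it ends up on C3, the ring carbon that parts from C2. At the saddle point the reacting atoms C2, O9, H9 and C3 form a ring of four atoms. The second hydroxy group, its carbinol carbon and the unlabelled methylene take part in none of these bond changes, and the drawing marks the configuration at that carbinol carbon on both sides.

New in the product, a hydroxy aldehyde: the carbon ring is gone, C2 is an aldehyde carbon with one hydrogen and the double-bonded O9, and C3 is a methyl group on the carbinol carbon. The open chain has four carbons, with the other hydroxy group on the third carbon counted from the aldehyde end.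

On geometries from B3LYP-D3(BJ)/def2-SVP throughout: electronic energies in the gas phase, with barriers from the minimum at the reactant end of the path. At B3LYP/def2-SVP this step's barrier is 76.1 kcal/mol, at B3LYP-D3(BJ)/def2-SVP 75.7 kcal/mol: a move by -0.4 kcal/mol. In its class, 194 steps computed alike, the same change comes to 0.0 kcal/mol in the median and to between -0.4 kcal/mol and +0.4 kcal/mol in eight of ten: this step lies at the lower edge of that span. The class's median move, 0.0 kcal/mol, is small: what counts on a next step of this class computed alike is the allowance: the barrier at B3LYP/def2-SVP with the median added came within 0.4 kcal/mol of the barrier at B3LYP-D3(BJ)/def2-SVP in eight of ten or more of these steps. This step's own sum, 76.1 kcal/mol, misses its barrier at B3LYP-D3(BJ)/def2-SVP by 0.4 kcal/mol: within the allowance; taken as it is, the barrier at B3LYP/def2-SVP misses that at B3LYP-D3(BJ)/def2-SVP by 0.4 kcal/mol; this step is itself among the 194 steps counted.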